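`CC(C)[C:8]1=[C:3](Cl)[C:9](=[O:2])[C:5](=[O:4])[O:7]1>>CC(C)[C:8]([C:3](Cl)=[C:9]=[O:2])=[O:7].[C-:5]#[O+:4]`

`CO[C:8]1=[C:3](Cl)[C:9](=[O:2])[C:5](=[O:4])[O:7]1>>CO[C:8]([C:3](Cl)=[C:9]=[O:2])=[O:7].[C-:5]#[O+:4]`

As drawn, from left to right, either reaction is a loss of carbon monoxide from a furan-2,3-dione to an alpha-oxoketene.

The two reactants differ at one position: C8 carries an isopropyl group, bound through its central carbon, in the isopropyl member and a methoxy group, bound through its oxygen, in the methoxy member. Each reactant is a five-membered ring of four carbons and one oxygen, running C8, C3, C9, C5, O7 and back to C8. C3 bears a chlorine and is double-bonded to C8, while C9 and C5 are adjacent carbonyl carbons, with O2 on C9 and O4 on C5. Two ring bonds break, O7-C5 and C5-C9, and both lie at C5. The ring opens, and C5 is released with O4 as carbon monoxide, with C5-O4 rising to a triple bond. In the remaining chain, O7-C8 rises to a double bond, C3-C8 drops to a single bond, and C9-C3 rises to a double bond. The changed group stands on C8, an atom with no breaking bond of its own, directly bonded to O7, which loses its bond to C5. The other product keeps the chlorine on C3, within the ketene unit of C3, C9 and O2. Its C8 is a ketone carbon in the isopropyl member and an ester carbon in the methoxy member.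

The energies in both media rest on the geometries optimised in the gas phase; gaps of 1.0 kcal/mol or less are left uncalled; for either member a barrier is the height above the reactant at its lowest located minimum; every barrier below is an electronic energy at B3LYP-D3(BJ)/def2-SVP. For the isopropyl member the barrier in the gas phase is 30.7 kcal/mol, for the methoxy member it is 20.2 kcal/mol: the two lie 10.5 kcal/mol apart, and the methoxy member has the lower barrier. In a conductor-like polarizable continuum model of acetonitrile one finds a barrier of 34.2 kcal/mol for the isopropyl member and of 24.3 kcal/mol for the methoxy member: the two lie 9.9 kcal/mol apart, and the methoxy member has the lower barrier. From the gas phase to the conductor-like model of acetonitrile the isopropyl member's barrier moves by +3.5 kcal/mol and the methoxy member's by +4.1 kcal/mol; the methoxy member's barrier less the isopropyl member's makes a gap of -10.5 kcal/mol before the change and of -9.9 kcal/mol after, a move of 0.6 kcal/mol. Among 345 counted pairs that 238 reactions of the class form, a single barrier moves by a median of 3.0 kcal/mol, the gap of a pair by a median of 0.4 kcal/mol, signs left aside; eight of ten gaps keep within 0.9 kcal/mol; of the 196 pairs whose gap is called in the gas phase, the order is kept in the conductor-like model of acetonitrile by 183, turned round by none and too close to call for 13; this pair is one of those counted. For a further pair of this class, take the gap in the gas phase as the estimate of the gap in the conductor-like model of acetonitrile, usually to within 0.9 kcal/mol; the barriers themselves move at least twice as far: 3.0 kcal/mol in the median against 0.4 kcal/mol; these numbers are on the change of medium alone, not on how true the continuum model is. This pair's own move of the gap, 0.6 kcal/mol, lies within the 0.9 kcal/mol of eight in ten; the pair's order holds: the methoxy member has the lower barrier in the gas phase and in the conductor-like model of acetonitrile.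

How often such an estimate holds was counted on some computed cases of the class; for further cases it may hold less often.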